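`N#C[C:1]1=[C:3](c2ccccc2F)[C@H:7]2O[C@@H:9]1[CH:4]=[CH:6]2>>N#C[c:1]1[c:3](-c2ccccc2F)[cH:7]o[cH:9]1.[CH:6]#[CH:4]`

`N#C[C:1]1=[C:3]([N+](=O)[O-])[C@H:7]2O[C@@H:9]1[CH:4]=[CH:6]2>>N#C[c:1]1[c:3]([N+](=O)[O-])[cH:7]o[cH:9]1.[CH:6]#[CH:4]`

The two reactions drawn here belong to one class: read from left to right, each is a retro-Diels-Alder loss of an alkyne from a 7-oxanorbornadiene to a furan.

The bicyclic frame is common to the 2-fluorophenyl member and the nitro member. In both, a six-membered carbocycle of C1, C3, C7, C6, C4 and C9 is bridged across C7 and C9 by one oxygen atom, and each of these two bridgehead carbons bears one hydrogen. Two two-carbon links join the bridgeheads: C3-C1 and C4-C6, each drawn as a double bond. A cyano group stands on C1 in both members, and C4 and C6 each carry one hydrogen. The bond changes are the same in both reactions: C7-C6 and C9-C4 break, and no bond forms between atoms that were unbonded. C7-C3 rises to a double bond, C1-C9 rises to a double bond, and C3-C1 drops to a single bond. C4-C6, a double bond in the reactant, is the triple bond of the departing fragment. The one group that is changed stands on C3: a fluorinated benzene ring, attached through a ring carbon, in the 2-fluorophenyl member, and a nitro group, attached through its nitrogen, in the nitro member. C3 neither gains nor loses a bond to another atom, and it is next to C7, which loses one. The products are ethyne, identical for both members, and a furan with the ring atoms O, C7, C3, C1 and C9, which carries the cyano group on C1 and the changed group on C3.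

The kind of energy and the medium stay the same throughout: electronic energy, in the gas phase; both members' barriers are counted from the reactant at its lowest located minimum; gaps of 1.0 kcal/mol or less are left uncalled; each structure is the one optimised at B3LYP-D3(BJ)/def2-SVP, whatever the level of its energy. At B3LYP-D3(BJ)/def2-SVP the barrier is 39.1 kcal/mol for the 2-fluorophenyl member and 37.1 kcal/mol for the nitro member; the nitro member's is the lower by 2.0 kcal/mol. At B3LYP-D3(BJ)/def2-TZVP one finds a barrier of 37.6 kcal/mol for the 2-fluorophenyl member and of 35.6 kcal/mol for the nitro member; the nitro member's is the lower by 2.0 kcal/mol. The 2-fluorophenyl member's barrier moves by -1.5 kcal/mol from B3LYP-D3(BJ)/def2-SVP to B3LYP-D3(BJ)/def2-TZVP, the nitro member's by -1.5 kcal/mol: taken as the nitro member's barrier less the 2-fluorophenyl member's, the gap is -2.0 kcal/mol before the change and after, the same to the tenth. Taking the counted pairs of the class together, 202 pairs of 157 reactions, 1.6 kcal/mol is the median size of a barrier's move and 0.2 kcal/mol that of a gap's; eight of ten gaps move by 0.4 kcal/mol or less; 95 of the pairs have a gap that is called at B3LYP-D3(BJ)/def2-SVP: at B3LYP-D3(BJ)/def2-TZVP the order is kept in 87 of these, turned round in none and too close to call in 8; the count takes in this pair too. Should a further pair of this class come up, the gap at B3LYP-D3(BJ)/def2-TZVP is usually found within 0.4 kcal/mol of the gap at B3LYP-D3(BJ)/def2-SVP; the barriers themselves move at least twice as far: 1.6 kcal/mol in the median against 0.2 kcal/mol; these numbers are on the change of level alone, not on how true either level is. With 0.0 kcal/mol, the move of this pair's gap lies within the allowance of 0.4 kcal/mol; and the order stands: the lower barrier is the nitro member's at B3LYP-D3(BJ)/def2-SVP and at B3LYP-D3(BJ)/def2-TZVP.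

How often such an estimate holds was counted on some computed cases of the class; for further cases it may hold less often.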